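`[H]/N=C(/N)[C:1](=O)[CH2:7][CH3:6]`

The reactant is a ketone: its carbonyl carbon C1 carries, as drawn, a doubly bonded oxygen, an ethyl group and an amidine carbon, which in turn bears an imino group and an amino group. The reaction is `[H]/N=C(/N)[C:1](=O)[CH2:7][CH3:6]>>[CH2:6]=[CH2:7].[H]/N=C(/N)[CH:1]=O`. Sorted by what happens to the bonds, this step stands with steps that start from one molecule, from two public data sets, recomputed at one level, in which likewise a carbon-hydrogen bond forms, a carbon-carbon bond breaks, a carbon-hydrogen bond breaks and a carbon-carbon single bond becomes a double bond. In the steps of one class the same bonds change and the same ones share an atom; the members have at most 10 non-hydrogen atoms. Within the ethyl group, the methylene carbon C7 is bonded directly to C1, and the methyl carbon C6, bonded to C7, holds H6 among its three hydrogens. In the reactant, C7 and C6 stand between C1 and H6, and no bond joins those two atoms. The step breaks two bonds, C6-H6 and C7-C1. C1-H6 forms, and C7-C6 rises to a double bond. At the saddle point the reacting atoms C1, C7, C6 and H6 form a ring of four atoms. One molecule gives two. The first product is ethene, `[CH2:6]=[CH2:7]`, whose new double bond joins C6 and C7, each now a methylene carbon bearing two hydrogens. The second is the aldehyde `[H]/N=C(/N)[CH:1]=O`, in which C1 bears the former H6 where the ethyl group stood. In this class one molecule passes through the saddle point; level, geometries and harmonic frequencies: B3LYP-D3(BJ)/def2-SVP, gas phase; both barriers count from the minimum at the reactant end of the path. To the electronic barrier is added the change in zero-point energy, the energy that a molecule's vibrations keep even at absolute zero. In electronic energy the barrier is 82.8 kcal/mol, with zero-point energy 79.2 kcal/mol: this step's correction comes to -3.6 kcal/mol. Counted over 270 of the class's steps, the correction has a median of -3.7 kcal/mol; the middle four fifths reach from -5.7 kcal/mol to -2.9 kcal/mol; the step told here lies inside that range. A margin of 2.0 kcal/mol around the electronic barrier less 3.7 kcal/mol took in at least four in five of these steps: keep it for a further step. The rule's answer for this step is 79.1 kcal/mol, the calculated barrier 79.2 kcal/mol; they part by 0.1 kcal/mol: inside the margin.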